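`CC(C)(C)/[N:4]=[CH:9]/[CH:1]=[CH:7]\[O:6][C:2](C)=O>>CC(C)(C)[N:4]([C:2](C)=O)/[CH:9]=[CH:1]\[CH:7]=[O:6]`

`C[C:2](=O)[O:6]/[CH:7]=[CH:1]\[CH:9]=[N:4]\c1cccc(Cl)c1>>C[C:2](=O)[N:4](c1cccc(Cl)c1)/[CH:9]=[CH:1]\[CH:7]=[O:6]`

Each of the two reactions drawn here, read from left to right, is a 1,5-shift of an acyl group from oxygen to nitrogen.

The single change between the two structures is the group on N4: a tert-butyl group in the tert-butyl member, a 3-chlorophenyl group in the 3-chlorophenyl member. In the tert-butyl member N4 is bonded to a carbon that carries three methyl groups; in the 3-chlorophenyl member it is bonded to a carbon of a benzene ring with chlorine in the meta position. Everything else is drawn alike. Each reactant is an open chain of five atoms, N4, C9, C1, C7 and O6, with one double bond between N4 and C9 and another between C1 and C7. An acetyl group is attached to O6 through its carbonyl carbon C2, and N4, at the other end of the chain, is an imine nitrogen. In both reactions the new bond N4-C2 forms and O6-C2 breaks. In the same step N4-C9 drops to a single bond, C9-C1 rises to a double bond, C1-C7 drops to a single bond and C7-O6 rises to a double bond. The varied group stands directly on N4, an atom that gains a bond. Each product is a tertiary amide: N4 carries the acetyl group, the varied group and C9, and the chain ends at C7 as an aldehyde, with O6 as its carbonyl oxygen.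

For either member a barrier is the height above the reactant at its lowest located minimum; one set of geometries, from B3LYP-D3(BJ)/def2-SVP, serves both kinds of energy, and the harmonic frequencies come from there too; the level and the medium stay the same throughout: B3LYP-D3(BJ)/def2-SVP, in the gas phase; a gap is called only where it is larger than 1.0 kcal/mol; the free energies are for 298.15 K, each molecule taken as an ideal gas at 1 atm.

The barriers in electronic energy are 13.7 kcal/mol for the tert-butyl member and 13.4 kcal/mol for the 3-chlorophenyl member: the two lie 0.3 kcal/mol apart, too close to call.

For the tert-butyl member the barrier in free energy is 17.2 kcal/mol, for the 3-chlorophenyl member it is 15.6 kcal/mol, a gap of 1.6 kcal/mol with the 3-chlorophenyl member as the lower.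

The tert-butyl member's barrier moves by +3.5 kcal/mol from electronic energy to free energy, the 3-chlorophenyl member's by +2.2 kcal/mol; with its sign, as the 3-chlorophenyl member's barrier less the tert-butyl member's, the gap reads -0.3 kcal/mol and then -1.6 kcal/mol: a move of 1.3 kcal/mol.

Across 171 counted pairs of 150 reactions in this class, the median size of a barrier's move is 2.2 kcal/mol, that of a gap's move 0.4 kcal/mol; 1.0 kcal/mol or less is the move of eight gaps in ten; 104 of the pairs have a gap that is called in electronic energy: in free energy the order is kept in 93 of these, turned round in none and too close to call in 11; the count takes in this pair too.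

As for a further pair of this class, carry the gap over from electronic energy to free energy unchanged and allow 1.0 kcal/mol, which covers eight cases of ten; a single barrier is another matter: its median move, 2.2 kcal/mol, is at least twice the gap's, 0.4 kcal/mol; these numbers are on the change of the kind of energy alone, not on how true the harmonic treatment is.

The gap of this pair moves by 1.3 kcal/mol, which lies beyond the 1.0 kcal/mol that covers eight cases of ten; too close to call in electronic energy, the pair's order is called in free energy: the 3-chlorophenyl member has the lower barrier.

How often such an estimate holds was counted on some computed cases of the class; for further cases it may hold less often.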